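The forecaster had the two drawn structures, the list of bonds that change, and the method to be used; it had no geometry and no energy. The reactant is `C[C:9](O)([C:1](N)=O)/[C:8](N)=[N:2]/N` and the product is `C/[C:9](O)=[C:8](/N)[N:2](N)[C:1](N)=O`. Read off the drawings, the carbamoyl carbon C1 sits on C9 in the reactant and on N2 in the product. So C1-C9 breaks and N2-C1 forms. Between the same two drawings, C8-C9 rises to a double bond and N2-C8 drops to a single bond. The four reacting atoms C1, C9, C8 and N2 make up a four-membered ring at the saddle point.

The forecaster pictured the lone pair on the imine nitrogen attacking the carbonyl carbon while the carbon fragment is pushed out. It reasoned that the hydroxyl group and the developing enol double bond would take up the electron density left on that fragment. The forecaster judged the amino groups to make the nitrogen a fair nucleophile, and it thought the amide carbonyl carbon would be a poor electrophile because its own amino group donates into it. The forecaster argued that the small ring would force an awkward angle of attack, so the old carbon-carbon bond should have to stretch a good deal before the new carbon-nitrogen bond gained strength. The barrier should therefore be high in the forecaster's view. The forecaster assumed that swapping a carbon-carbon bond for a carbon-nitrogen bond would leave the two sides close in energy. With both bonds partly made in a tight ring, it expected a central transition state, and it expected the forming bond to be somewhat the shorter of the two there.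

Now the calculated geometry. The saddle point shows 1.50 Å for N2-C1 and 2.05 Å for C1-C9 at the transition state. To judge what these distances mean for the bonding, a convention is needed: the bond orders are of Wiberg's kind, in the IAO basis and the charges are IAO charges, at B3LYP-D3(BJ)/def2-SVP on the data set's geometries. The calculation gives an N2-C1 bond order of 0.85 at the transition state and a C1-C9 bond order of 0.37. On how far each has come: N2-C1 stands at 79% of its change in bond order, and C1-C9 stands at 59% of its change in bond order. By this measure the new bond is ahead, so the guess that the old bond would have to give way first does not hold. The two bonds that flank C8 in the ring show a C8-C9 bond order of 1.18 and an N2-C8 bond order of 1.29.

The next question is how high the saddle point lies, and for that: barriers are counted from the reactant as the data set optimised it on its own; unless something else is named they are given in electronic energy, in the gas phase, at B3LYP-D3/TZVP. The energies are the RGD1 data set's own, at B3LYP-D3/TZVP; the set assigned the saddle point to this reaction with a trained classifier and reports no path followed from it at a DFT level; bond orders and charges are ours, at B3LYP-D3(BJ)/def2-SVP on the data set's geometries. The calculation gives a barrier of 60.1 kcal/mol in electronic energy at B3LYP-D3/TZVP in the gas phase (above the reactant as the data set optimised it on its own). For the balance between the two sides it gives a reaction energy of 14.6 kcal/mol in electronic energy at B3LYP-D3/TZVP in the gas phase (between the molecules of the two sides, each as the data set optimised it on its own). For the way back it gives a 45.5 kcal/mol reverse barrier in electronic energy at B3LYP-D3/TZVP in the gas phase (above the product as the data set optimised it on its own).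

That leaves the guesses, one by one. On the height: the blind forecast of 39.0 kcal/mol for the barrier in electronic energy at B3LYP-D3/TZVP in the gas phase (above the reactant as the data set optimised it on its own) came out 21.1 kcal/mol too low. On the look of the saddle point: the blind forecast that the transition state would be central does not hold: the saddle point is late. On the new bond: the blind forecast of 1.90 Å for N2-C1 at the transition state came out 0.40 Å too long. On the old bond: the forecast of 2.05 Å for C1-C9 came out exactly right, which counts as a hit.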